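I start with what is drawn. One partner is `COc1ccc([C:5]#[N+:2][O-:7])cc1`. Its reacting end is a chain of three atoms, C5, N2 and O7. C5 hangs on a benzene ring that carries a methoxy group opposite to it. N2 bears a formal plus, O7 a formal minus. The other partner is `C[C:6]1=[CH:3]C1`, a ring of three carbons with one double bond. C6 carries a methyl group. C3 carries only a hydrogen.

Now the bonds. C5-C3 forms. O7-C6 forms. That joins both ends of the chain to the two carbons of the double bond, so a new ring closes. At the transition state the reacting atoms form a ring of five. The product is `COc1ccc(C2=NO[C@@]3(C)C[C@@H]23)cc1`, with oxygen on the carbon that bears the methyl group.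

How high is the climb? The forecaster reasoned that the double bond inside the small ring should be a very reactive partner. It reasoned that the tension in that ring would begin to be released on the way up. The forecaster thought the aryl group would steady the three-atom chain a little, and it thought the methyl group would hinder the oxygen end mildly. A low barrier was expected. For the reaction energy the forecaster argued that two new single bonds would replace two pi bonds, and it expected the release of ring tension to come on top.

I need a convention before any energy: energies are given in electronic energy at ωB97M-V/def2-TZVP//B3LYP-D3(BJ)/def2-SVP in the gas phase, unless something else is named, and a barrier is counted from the separated molecules. With that fixed, the calculation finds a barrier of 10.0 kcal/mol in electronic energy above the separated molecules at ωB97M-V/def2-TZVP//B3LYP-D3(BJ)/def2-SVP in the gas phase. On the barrier, the blind forecast of 5.0 kcal/mol for the barrier in electronic energy above the separated molecules at ωB97M-V/def2-TZVP//B3LYP-D3(BJ)/def2-SVP in the gas phase lies 5.0 kcal/mol under the calculated value. Across the whole step I get a reaction energy of -74.8 kcal/mol in electronic energy between the separate, relaxed molecules of the two sides at ωB97M-V/def2-TZVP//B3LYP-D3(BJ)/def2-SVP in the gas phase. The blind forecast of -62.0 kcal/mol for the reaction energy in electronic energy between the separate, relaxed molecules of the two sides at ωB97M-V/def2-TZVP//B3LYP-D3(BJ)/def2-SVP in the gas phase lies 12.8 kcal/mol over the calculated value.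

Next question: from where do I count? There is a second starting point. The same saddle point then has a barrier of 14.7 kcal/mol in electronic energy above the complex of the two partners at ωB97M-V/def2-TZVP//B3LYP-D3(BJ)/def2-SVP in the gas phase.

Then the level, on the same geometries. Side by side, the barrier in electronic energy above the separated molecules in the gas phase, always with the saddle point and the minima on both sides as optimised at B3LYP-D3(BJ)/def2-SVP, comes to 6.0 kcal/mol at B3LYP-D3(BJ)/def2-SVP, 6.5 kcal/mol at PBE0-D3(BJ)/def2-SVP, 9.5 kcal/mol at ωB97X-D/def2-SVP, 12.1 kcal/mol at ωB97X-D/def2-TZVP and 10.0 kcal/mol at ωB97M-V/def2-TZVP. I take the shifts against the geometry's own level one at a time. To begin, in electronic energy in the gas phase, the change from B3LYP-D3(BJ)/def2-SVP to PBE0-D3(BJ)/def2-SVP//B3LYP-D3(BJ)/def2-SVP moves the barrier, counted from the separated molecules, by 0.5 kcal/mol, which counts as about the same. Next, in electronic energy in the gas phase, the change from B3LYP-D3(BJ)/def2-SVP to ωB97X-D/def2-SVP//B3LYP-D3(BJ)/def2-SVP raises the barrier, counted from the separated molecules, by 3.5 kcal/mol. With the triple-zeta basis, in electronic energy in the gas phase, the change from B3LYP-D3(BJ)/def2-SVP to ωB97X-D/def2-TZVP//B3LYP-D3(BJ)/def2-SVP raises the barrier, counted from the separated molecules, by 6.1 kcal/mol.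

The medium comes at the end. For toluene, going from the gas phase to a conductor-like polarizable continuum model of toluene at B3LYP-D3(BJ)/def2-SVP, in electronic energy, moves the barrier, counted from the separated molecules, by 0.8 kcal/mol, which counts as about the same. For acetonitrile, going from the gas phase to a conductor-like polarizable continuum model of acetonitrile at B3LYP-D3(BJ)/def2-SVP, in electronic energy, raises the barrier, counted from the separated molecules, by 1.5 kcal/mol.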